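`CN(C)C(=O)[C:1]1=[C:4](C)[CH2:3][O:7][C:9](=O)[CH2:2]1`

The reactant is a six-membered ring that holds one oxygen atom. Going round it, C1 carries the dimethylamide group and shares the ring's double bond with C4, which carries a methyl group. Next to C4 stands C3, a methylene group joined to the ring oxygen O7. O7 is joined to the carbonyl carbon C9, which bears the second oxygen. C9 is joined to C2, another methylene group, and C2 closes the ring at C1.

The reaction as drawn is `CN(C)C(=O)[C:1]1=[C:4](C)[CH2:3][O:7][C:9](=O)[CH2:2]1>>CN(C)C(=O)[C:1]([C:4](C)=[CH2:3])=[CH2:2].O=[C:9]=[O:7]`.

The step drawn here, read from left to right, is a retro-hetero-Diels-Alder loss of carbon dioxide from a 3,6-dihydro-2-pyranone to a diene.

The drawing tells which bonds are involved. C2-C9 and C3-O7 break. C2-C1 and C4-C3 each rise to a double bond, O7-C9 rises to a double bond, and C1-C4 drops to a single bond. The two methylene groups become the ends of the diene, while the dimethylamide and methyl groups stay on its two inner carbons. C9 leaves with both of its oxygens as carbon dioxide.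

How many stages should the path have? The forecaster pictured a single pericyclic fragmentation. It reasoned that both sigma bonds would weaken in one passage, with one transition state and no intermediate.

How high should the climb be? The forecaster argued that two sigma bonds weakening at once would cost energy, and that the gain from the diene's conjugation and from carbon dioxide would be paid back late. It expected the amide group on C1 to conjugate with the forming diene and to lower the cost slightly. It thought the methyl group on C4 would add little.

Should the two bonds go in step? The forecaster expected C3-O7 to lengthen first. It reasoned that this allylic bond would be assisted by the oxygen lone pairs of the forming carbon dioxide. C2-C9 was thought to lag and to finish breaking after the transition state.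

Where should the summit stand? The forecaster assumed an electronic reaction energy near neutral or mildly favourable. It concluded that the transition state should sit in the middle of the path. It pictured the ring partly opened at O7 and the diene partly formed there.

What does the molecule look like on the way up? Two conventions are needed to read it. Here energies are given in electronic energy at B3LYP-D3(BJ)/def2-SVP in the gas phase, unless something else is named, and a barrier is counted from the minimum at the reactant end of the path. Likewise, the charges are IAO charges and the bond orders are of Wiberg's kind, in the IAO basis. The pair to watch is C3-O7 and C2-C9, the two bonds that break. 27% into the stretch of the path in which the bonds change, the electronic energy at B3LYP-D3(BJ)/def2-SVP in the gas phase stands at 30.8 kcal/mol above the minimum at the reactant end of the path; C2-C9 is 1.57 Å long (bond order 0.88), C3-O7 is 1.94 Å long (0.62).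

Where does the saddle point lie? The transition state lies at 52% of the stretch of the path in which the bonds change. The blind forecast that the transition state would be central holds: judged by how far the bond changes have come, the transition state is central.

How high is it? The climb there comes out as a 39.1 kcal/mol barrier in electronic energy above the minimum at the reactant end of the path at B3LYP-D3(BJ)/def2-SVP in the gas phase. Beside it stands a 45.5 kcal/mol barrier in electronic energy above the minimum at the reactant end of the path at ωB97M-V/def2-TZVP//B3LYP-D3(BJ)/def2-SVP in the gas phase. On the height of the climb, the blind forecast of 38.0 kcal/mol for the barrier in electronic energy above the minimum at the reactant end of the path at B3LYP-D3(BJ)/def2-SVP in the gas phase was 1.1 kcal/mol too low, which counts as a hit.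

Do the two bonds change together or one after the other? The calculation follows each of them along the path. C3-O7 reaches half of its change at 39% of the stretch of the path in which the bonds change, and C2-C9 reaches half of its change at 63% of that stretch. At the transition state, C2-C9 is less advanced than C3-O7. The sequence: the blind forecast that C3-O7 would change before C2-C9 along the path holds: along the path C3-O7 changes before C2-C9. The forecast that the path would run in one stage holds: the path runs in one stage.

What is left of the two bonds on the other side of the saddle point? The same pair comes up once more. 96% into the stretch of the path in which the bonds change, the electronic energy at B3LYP-D3(BJ)/def2-SVP in the gas phase stands at 19.8 kcal/mol above the minimum at the reactant end of the path; C2-C9 is 2.30 Å long (bond order 0.11), C3-O7 is 2.54 Å long (0.02). The point at 96% of that stretch is not the path's end: its energy stands 18.1 kcal/mol above the minimum at the product end of the path. The step has a 1.7 kcal/mol reaction energy in electronic energy between the minima at the two ends of the path at B3LYP-D3(BJ)/def2-SVP in the gas phase.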